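`O=[C:7]=[CH:9]F.CC(C)(C)OC[CH:6]=[O:2]>>CC(C)(C)OC[C@H:6]1[C@H:9](F)[C:7](=O)[O:2]1`

`C[CH:9]=[C:7]=O.CC(C)(C)OC[CH:6]=[O:2]>>CC(C)(C)OC[C@@H:6]1[C@@H:9](C)[C:7](=O)[O:2]1`

Each of the two reactions drawn here, read from left to right, is a [2+2] cycloaddition of a ketene with a carbonyl compound to a beta-lactone.

The two structures differ at one position: C9 of the ketene bears fluorine in the fluoro member and a methyl group in the methyl member, and in each it also bears one hydrogen. The partner is the same molecule in both, tert-butoxyacetaldehyde, an aldehyde whose carbonyl carbon C6 is double-bonded to O2 and joined to a methylene group, which is bonded through an ether oxygen to a tert-butyl group. Each ketene is a cumulated chain: C9 is double-bonded to C7, and C7 is double-bonded to its own oxygen. In both members two bonds form, C9-C6 and C7-O2. C9-C7 drops to a single bond, and C6-O2 drops to a single bond. The oxygen on C7 stays double-bonded and becomes the carbonyl oxygen of the product. The changed group stands directly on C9, an atom that gains a bond, and next to C7, the other ketene atom that enters the ring. Each product is a four-membered ring of C6, C9, C7 and O2, with the tert-butoxymethyl chain on C6 and the changed group on C9. Both products are drawn with defined configuration at C6 and C9.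

The kind of energy and the medium stay the same throughout: electronic energy, in the gas phase; which barrier is the lower is said only for gaps over 1.0 kcal/mol; the geometries come from B3LYP-D3(BJ)/def2-SVP for both levels; either member's barrier starts from the separated molecules.

At M06-2X/def2-TZVP the barrier is 12.6 kcal/mol for the fluoro member and 24.7 kcal/mol for the methyl member; between the two lies a gap of 12.1 kcal/mol, the fluoro member being the lower.

The fluoro member's barrier stands at 11.5 kcal/mol and the methyl member's at 23.5 kcal/mol at ωB97M-V/def2-TZVP; the gap is 12.0 kcal/mol, and the lower barrier is the fluoro member's.

The change from M06-2X/def2-TZVP to ωB97M-V/def2-TZVP moves the fluoro member's barrier by -1.1 kcal/mol and the methyl member's by -1.2 kcal/mol; the gap between the two, counted as the methyl member's barrier less the fluoro member's, changes from +12.1 kcal/mol to +12.0 kcal/mol, by 0.1 kcal/mol.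

Over 461 counted pairs, made of 357 reactions of this class, the same change of level moves a barrier by 1.0 kcal/mol in the median and a pair's gap by 0.2 kcal/mol, sizes without sign; eight of ten gaps move by 0.6 kcal/mol or less; 335 of the pairs have a gap that is called at M06-2X/def2-TZVP: at ωB97M-V/def2-TZVP the order is kept in 322 of these, turned round in none and too close to call in 13; this pair is among those counted.

Where a further pair of the class comes in, what the gap is at M06-2X/def2-TZVP serves as the estimate at ωB97M-V/def2-TZVP, and 0.6 kcal/mol is what eight of ten keep within; the barriers themselves move at least twice as far: 1.0 kcal/mol in the median against 0.2 kcal/mol; what is counted is how the change of level carries through a pair, not the error of either level.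

The gap of this pair moves by 0.1 kcal/mol, which lies within the 0.6 kcal/mol of eight in ten; and the order stands: the lower barrier is the fluoro member's at M06-2X/def2-TZVP and at ωB97M-V/def2-TZVP.

How often such an estimate holds was counted on some computed cases of the class; for further cases it may hold less often.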